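A: The forecaster thought that the carbonyl carbon would leave the ring with its oxygen as carbon monoxide while the ring opened into a conjugated diene.

B: Write the step out, with its labels.

A: Here it is: `C[C:9]1=[CH:2][CH2:6][C:5](=[O:8])[C@@H:7]1C>>C/[C:9]([CH:2]=[CH2:6])=[CH:7]/C.[C-:5]#[O+:8]`. As drawn, from left to right, this step is a cheletropic loss of carbon monoxide from a cyclic ketone to a diene.

B: What does the drawing tell us before any energy comes in?

A: C5 carries O8 and has two ring neighbours, C6 and C7. C6 is a methylene carbon, C7 bears a methyl group and a hydrogen, and C9 bears the other methyl group. C9 is joined to C2 by the double bond of the ring.

B: Which bonds change as drawn?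

A: C6-C5 and C7-C5 break. C6-C2 rises to a double bond, C9-C7 rises to a double bond, C5-O8 rises to a triple bond, and C2-C9 drops to a single bond. C5 and O8 leave as carbon monoxide.

B: What height did the forecaster want for the climb?

A: It reasoned that the reactant was an ordinary ketone with a strong carbon-carbon framework. That framework was expected to set the height of the barrier. The methyl groups on C7 and C9 should trim it slightly. The forecaster argued that the methyl group on C7 would stabilise that carbon as its bond lengthened, and that the methyl group on C9 would stabilise the forming double bond.

B: And the two breaking bonds?

A: Both should stretch beyond a normal single bond. The forecaster reasoned that the bond to the more substituted C7 would be the more advanced one. The bond to the methylene carbon C6 should be the less stretched of the two.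

B: Where on the path would that leave the transition state?

A: The forecaster concluded that it would stand central between reactant and separated products.

B: On to the calculation, then. What are the terms for its energies?

A: The convention comes first. Energies are given in enthalpy at ωB97M-V/def2-TZVP//B3LYP-D3(BJ)/def2-SVP in the gas phase, unless something else is named, and a barrier is counted from the minimum at the reactant end of the path.

B: What separates the two ends of the path?

A: Between them the calculation has a reaction energy in enthalpy between the minima at the two ends of the path at ωB97M-V/def2-TZVP//B3LYP-D3(BJ)/def2-SVP in the gas phase that comes to 24.1 kcal/mol.

B: And the saddle point that joins them?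

A: The optimised saddle point carries a single imaginary frequency of 474i cm-1. Along the path the bonds change in one stage.

B: How high is it, level by level?

A: In the calculation, the barrier in enthalpy above the minimum at the reactant end of the path in the gas phase, always with the saddle point and the minima on both sides as optimised at B3LYP-D3(BJ)/def2-SVP, comes to 55.5 kcal/mol at B3LYP-D3(BJ)/def2-SVP, 51.6 kcal/mol at B3LYP-D3(BJ)/def2-TZVP, 57.9 kcal/mol at M06-2X/6-31G(d), 63.0 kcal/mol at PBE0-D3(BJ)/def2-SVP and 58.6 kcal/mol at ωB97M-V/def2-TZVP. The blind forecast of 47.0 kcal/mol for the barrier in enthalpy above the minimum at the reactant end of the path at ωB97M-V/def2-TZVP//B3LYP-D3(BJ)/def2-SVP in the gas phase was 11.6 kcal/mol too low.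

B: Now the geometry. What of C6-C5?

A: The optimised structures have C6-C5 at 1.53 Å at the reactant end of the path and C6-C5 at 2.23 Å at the transition state. The forecast of 2.10 Å for C6-C5 was 0.13 Å too short, which counts as a hit.

B: And C7-C5?

A: Here the structures have C7-C5 at 1.54 Å at the reactant end of the path and C7-C5 at 2.08 Å at the transition state. The forecast of 2.25 Å for C7-C5 was 0.17 Å too long. The guess that C7-C5 would be the more advanced bond does not hold: C6-C5 is the more stretched of the two.

B: What motion carries the molecule over the saddle?

A: Of the stretching of the two breaking bonds in the imaginary mode, C6-C5 makes up 47%. Of the stretching of the two breaking bonds in the imaginary mode, C7-C5 makes up 53%.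

B: Turn to the bonding itself.

A: For that, the bond orders are of Wiberg's kind, in the IAO basis and the charges are IAO charges, at B3LYP-D3(BJ)/def2-SVP. The two breaking bonds stand with a bond order of 0.35 for C6-C5 at the transition state and a bond order of 0.42 for C7-C5. The carbon framework shows a bond order of 1.46 for C6-C2, a bond order of 1.34 for C9-C7 and a bond order of 1.39 for C2-C9. The departing fragment has a bond order of 2.24 for C5-O8.

B: What about the charge on the carbonyl carbon?

A: C5 carries 0.39 e on C5 at the reactant end of the path and 0.19 e on C5 at the transition state.

B: How far along the path does all this put the saddle point?

A: The saddle point has a synchronicity of 0.94 at the transition state. C6-C5 has made 64% of its change in bond order at the transition state, and C7-C5 has made 56% of its change in bond order. On average the two breaking bonds stand at 60% of their change in bond order. The blind forecast that the transition state would be central does not hold: this is a late transition state.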